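A: We begin at the reactant end of the path, where every bond stands as drawn: `c1cc(C[C:9](=[O:2])[CH2:7][SiH3:5])ccn1>>c1cc(C[C:9]([O:2][SiH3:5])=[CH2:7])ccn1`.

B: Take me through the left side. What is bonded to what?

A: C9 is a carbonyl carbon with a double bond to O2. One neighbour of C9 is a methylene carbon that links it to a six-membered ring with one nitrogen, and the ring carbon holding this link is para to that nitrogen. The other neighbour of C9 is C7. C7 is a methylene carbon as well, and it carries Si5, a silicon with three hydrogens.

B: And the right side?

A: Si5 is bonded to O2, O2 has a single bond to C9, and C7 is a methylene end with a double bond to C9. The ring and its link to C9 stay as they are. As drawn, from left to right, this step is a 1,3-shift of a silyl group from carbon to oxygen.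

B: Which bonds does that touch?

A: Si5-O2 forms and Si5-C7 breaks. C7-C9 rises to a double bond, and C9-O2 drops to a single bond.

B: Two conventions, then, for walking the path.

A: Unless something else is named, an energy here is an electronic energy at B3LYP-D3(BJ)/def2-SVP in the gas phase, and a barrier is counted from the minimum at the reactant end of the path. By bond order is meant the Wiberg bond order in the IAO basis. The path has a single stage.

B: Si5 starts on C7, and O2 is where it ends up. How far does Si5 stand from each of those two atoms on the way up?

A: In the calculation, at 27% of the stretch of the path in which the bonds change the electronic energy at B3LYP-D3(BJ)/def2-SVP in the gas phase is 20.7 kcal/mol above the minimum at the reactant end of the path, with Si5-O2 at 2.17 Å (bond order 0.18), Si5-C7 at 2.02 Å (0.77).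

B: Where does the transition state lie?

A: The transition state comes at 57% of the stretch of the path in which the bonds change.

B: How far have the forming and breaking bonds come there, by bond order?

A: The two forming and breaking bonds have made 54% of their change in bond order at the transition state, on average: by that measure (under 40% early, over 60% late) it is central; where it lies on the way, in per cent of the stretch, is another measure.

B: Go back to Si5, O2 and C7 at that point. What do those atoms show?

A: On the computed path, at 57% of the stretch of the path in which the bonds change the electronic energy at B3LYP-D3(BJ)/def2-SVP in the gas phase is 33.2 kcal/mol above the minimum at the reactant end of the path, with Si5-O2 at 1.94 Å (bond order 0.44), Si5-C7 at 2.25 Å (0.41). At 57% of that stretch the path is not yet at its end: the energy there lies 38.0 kcal/mol above the minimum at the product end of the path. The step has a -4.8 kcal/mol reaction energy in electronic energy between the minima at the two ends of the path at B3LYP-D3(BJ)/def2-SVP in the gas phase.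

B: How high is the barrier?

A: In the calculation the path has a barrier in electronic energy above the minimum at the reactant end of the path at B3LYP-D3(BJ)/def2-SVP in the gas phase that comes to 33.2 kcal/mol, alongside a barrier in electronic energy above the minimum at the reactant end of the path at ωB97M-V/def2-TZVP//B3LYP-D3(BJ)/def2-SVP in the gas phase that comes to 29.6 kcal/mol.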